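`C[C:4]#[C:6]C.C1CCC([S:3][OH:2])C1`

Notes to self on this step. C4 and C6 are the two alkyne carbons, and each carries one methyl group, so the alkyne is symmetric as drawn. S3 carries a five-membered carbon ring and O2, and H2 sits on O2. The whole thing as drawn: `C[C:4]#[C:6]C.C1CCC([S:3][OH:2])C1>>C/[CH:4]=[C:6](\C)[S@:3](C1CCCC1)=[O:2]`. The step drawn here, read from left to right, is a syn addition of a sulfenic acid to an alkyne over five centres, giving the vinyl sulfoxide. partner A is `C[C:4]#[C:6]C`, which bears C4 and C6, and partner B is `[OH:2][S:3]C1CCCC1`, which bears O2, S3 and H2.

Comparing the two sides: C4-H2 and C6-S3 form and O2-H2 breaks, which makes two new bonds and one lost. C4-C6 is drawn triple on the left and double on the right, and S3-O2 goes from single to double. On the right, C4 holds the former H2 and its methyl group, C6 holds S3 and its methyl group, and O2 has no hydrogen left. All of that is read from the drawing alone, and several things stay open. What lengths do the three bonds have at the saddle point? How do the two bonds at H2 move relative to each other? Which partner hands over electrons, and what does bending each partner cost? How high is the barrier, and where does the step end?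

The optimised structure has C4-H2 at 1.42 Å and C6-S3 at 2.39 Å and O2-H2 at 1.18 Å at the transition state. To say how far each bond has come, I need the convention: by bond order is meant the Wiberg bond order in the IAO basis, by charge the IAO charge, at B3LYP-D3(BJ)/def2-SVP. The three forming and breaking bonds have made 41% of their change in bond order on average at the transition state, and this is a central transition state. The bond order of C4-H2 at the transition state, 0.38, and that of C6-S3, 0.37, are about the same. The drawn triple bond stands at a C4-C6 bond order of 2.29 at the transition state.

Now the two bonds at H2. O2-H2 and C4-H2 are about equally far along at the transition state, and along the path O2-H2 and C4-H2 change together. Along the path the bonds change in one stage.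

On the electrons, partner B has given up 0.12 e of charge at the transition state, and partner A has taken up 0.12 e of charge at the transition state.

For the energies, here the level is ωB97M-V/def2-TZVP//B3LYP-D3(BJ)/def2-SVP in the gas phase, energies are told in electronic energy and a barrier is measured from the complex of the two partners, save where something else is named. Bending comes next: the electronic distortion energy of partner B at B3LYP-D3(BJ)/def2-SVP in the gas phase, 21.8 kcal/mol, is larger than that of partner A, 20.5 kcal/mol. Against that cost stands an electronic interaction energy of -31.7 kcal/mol between the two distorted partners at the transition state at B3LYP-D3(BJ)/def2-SVP in the gas phase.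

The climb itself comes out as a barrier that comes to 24.3 kcal/mol above the complex of the two partners, in electronic energy at ωB97M-V/def2-TZVP//B3LYP-D3(BJ)/def2-SVP in the gas phase. The step closes with a reaction energy of -18.7 kcal/mol between the minima at the two ends of the path, in electronic energy at ωB97M-V/def2-TZVP//B3LYP-D3(BJ)/def2-SVP in the gas phase.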